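A: Take `Cc1ccc([C:6]2=[CH:3][CH2:5][C:9](=[O:7])[CH2:8]2)cc1>>Cc1ccc([C:6]([CH:3]=[CH2:5])=[CH2:8])cc1.[C-:9]#[O+:7]`: C5-C9 and C8-C9 break, and nothing forms between atoms that start apart. The five-membered ring of the reactant is C6, C3, C5, C9 and C8, with the ketone at C9 and a para-methylphenyl group on C6.

B: What leaves once C5-C9 and C8-C9 are gone?

A: C9 has O7 as its one remaining partner, so C9 and O7 depart as carbon monoxide. C9-O7 rises to a triple bond in that molecule.

B: And the four carbons left behind?

A: C8, C6, C3 and C5 remain linked as an open chain: C8 to C6, C6 to C3, C3 to C5. C5 and C8 are the ring methylene carbons on either side of the ketone, and each ends as a methylene end of the diene `C=CC(=C)c1ccc(C)cc1`.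

B: Then the bond orders along that chain have to change. Which way?

A: C3-C6 is the ring double bond of the reactant, and it drops to a single bond. C5-C3 rises to a double bond, and C6-C8 rises to a double bond. Outside the aromatic ring of the aryl group, the reactant has one carbon-carbon double bond and the diene has two.

B: Does any hydrogen have to move?

A: Count them. C5 and C8 each bear two hydrogens on both sides of the arrow, C3 bears one on both sides, and C6 bears none. Every change lies in the bonds between the heavy atoms.

B: And the aryl group?

A: It stays on C6, which becomes the inner diene carbon next to C3. The methyl group at the far end of that ring takes part in none of this.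

B: All of that lies in one step, from the ring to the diene and carbon monoxide. How high is its saddle point?

A: Energies are electronic, at B3LYP-D3(BJ)/def2-SVP; the barrier is counted from the minimum at the reactant end of the path; each number in a solvent rests on single points at the gas-phase geometries and is set against the gas phase; 0.5 kcal/mol or less counts as about the same. The calculation gives the step a barrier of 54.6 kcal/mol in the gas phase.

B: In acetonitrile the conductor-like model raises the barrier by 2.3 kcal/mol and SMD raises it by 4.2 kcal/mol. In toluene the conductor-like model raises the barrier by 1.3 kcal/mol and SMD raises it by 3.3 kcal/mol. Acetonitrile leaves the barrier 1.0 kcal/mol above where toluene leaves it, both in the conductor-like model.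

A: Charges are IAO charges.

B: The labelled atoms are the ring carbons C3, C5, C6, C8 and C9 and the ketone oxygen O7: C5-C9 and C8-C9 break, C5-C3 and C6-C8 rise to double bonds, C3-C6 drops to a single bond, and C9-O7 rises to a triple bond.

A: Signs aside, the labelled atoms bear 0.40 e less charge at the transition state than at the reactant end of the path. Take 100 steps computed alike whose labelled atoms bear over 0.10 e less charge, signs aside, at the transition state: acetonitrile in the conductor-like model lowers the barrier in 31 of them, leaves it about the same in 36 and raises it in 33; this step is among the 33 with the higher barrier; in SMD acetonitrile raises this step's barrier.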